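Let us begin with the drawn structures, which we write on the board as `c1cccc(Cn2c(c3cc(ccc3[n:1]2[CH2:8]CO)[N+](=O)[O-])=O)c1.[N:6]1(C(c2c(cccc2)C1=O)=O)[O:4]>>O=c1c2cc(ccc2[n:1](n1Cc1ccccc1)[CH:8]CO)[N+]([O-])=O.O=C1[N:6]([OH:4])C(=O)c2c1cccc2`.

This is a hydrogen atom transfer to the phthalimide N-oxyl radical.

On the left stands the substrate, a benzo ring with a nitro group fused to a five-membered ring that holds a carbonyl and two adjacent nitrogens. One of those nitrogens carries a benzyl group. The other, N1, carries a two-carbon chain ending in a hydroxyl group. C8 is the chain carbon bonded to N1, and H8 is one of its hydrogens. Beside the substrate we draw the phthalimide oxyl, where O4 is the oxygen on N6, drawn with the unpaired electron. On the right, the former H8 is bonded to O4 and C8 carries the unpaired electron. The C8-H8 bond breaks and the H8-O4 bond forms.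

The forecaster was given the drawings, the bonds that change, the method and what was asked, but no number. The forecaster reasoned that the nitrogen lone pair next to C8 would stabilise the new carbon radical and weaken the C8-H8 bond. It thought that this help would be only partial, because the lone pair would also be committed to the ring and drawn toward it by the nitro group. The forecaster judged that the new oxygen-hydrogen bond would be of moderate strength, since the oxyl radical should be well stabilised. It concluded that the step should be close to thermoneutral, perhaps slightly uphill. The forecaster argued that an electrophilic oxyl radical would get weaker polar help from an electron-poor substrate, and that this should raise the barrier somewhat. It assumed that the zero-point loss in the stretching mode and the tightening of the two partners would roughly cancel. The forecaster expected the hydrogen near the centre between C8 and O4, slightly toward oxygen. It reasoned that oxygen-hydrogen bonds should be intrinsically shorter than carbon-hydrogen bonds, so H8-O4 should come out shorter than C8-H8.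

We turn now to the calculation. Barriers count from the complex of both partners, as gas-phase free energy (Grimme's treatment of low modes, at 298 K and 1 atm). The neural network potential OrbMol v2 yielded both energies and geometries. The potential imitates ωB97M-V/def2-TZVPD. Every electronic energy holds a correction from a small network trained on similar steps at the potential's target DFT level.

How high is this step? We write down an activation barrier of 15.6 kcal/mol. The blind guess of 16.0 kcal/mol for the barrier proved 0.4 kcal/mol too high. The start is one located arrangement of the partners, in one conformer, which need not be the lowest.

Now the geometry, and we take the bonds around the reacting hydrogen one at a time. On the substrate we have N1-C8 at 1.46 Å at the reactant end of the path, N1-C8 measuring 1.41 Å in the transition structure and N1-C8 measuring 1.37 Å at the path's product end. On the phthalimide oxyl we have an N6-O4 separation of 1.25 Å at the path's start, N6-O4 measuring 1.33 Å at the saddle point and N6-O4 measuring 1.36 Å at the path's end.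

The oxygen side shows an H8-O4 length of 0.98 Å at the product end of the path against H8-O4 measuring 1.28 Å in the transition state. The guess of 1.21 Å for H8-O4 proved 0.07 Å too short.

The carbon side shows C8-H8 of length 1.10 Å in the path's first minimum against C8-H8 measuring 1.27 Å at the saddle. The guess of 1.31 Å for C8-H8 turned out 0.04 Å too long. The drawing leaves out a hydrogen bond from a hydroxyl hydrogen that stays on its atom to a carbonyl oxygen (two bonds from N6), present at all three points. Thermal terms come from the potential without the correction.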